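Notes to self on this step: `C[N:6]=[N+:4]=[N-:8].CCOC(=O)[CH:7]=[C:3](C)C>>CCOC(=O)[C@H:7]1[N:8]=[N:4][N:6](C)[C:3]1(C)C`. At first sight the forecaster judged this a demanding case. As drawn, from left to right, this step is a 1,3-dipolar cycloaddition of an azide to an alkene. Partner A is `C[N:6]=[N+:4]=[N-:8]`, which bears N4, N6 and N8, and partner B is `CCOC(=O)[CH:7]=[C:3](C)C`, which bears C3 and C7. Reading the drawing: C3 carries two methyl groups, C7 carries the ester group and a hydrogen, and N6 carries a methyl group. Two bonds form, N6-C3 and N8-C7, and a five-membered ring closes with N4 as the middle one of the three nitrogens.

The forecaster reasoned that the ester group would make C3 the electrophilic site. It mistook N8 for the nucleophilic end of the azide, which is really the substituted nitrogen N6, and reasoned that the natural partner of C3 would then be N8. On that mistaken premise the forecaster judged the drawn pairing of N8 with C7 and N6 with C3 to be the less comfortable one. The methyl groups on N6 and C3 should also make that approach awkward. The forecaster concluded that the barrier should lie above that of an unhindered azide and alkene.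

The forecaster expected the two forming bonds to be uneven. N8-C7 should be the shorter and more advanced one, since it would join what the forecaster mistook for the most nucleophilic nitrogen to the less hindered carbon. N6-C3 should lag, since methyl groups would stand at both of its ends. Both partners should have to distort considerably, and C3 should pyramidalise on the way. The forecaster expected from this a central transition state with both bonds incomplete.

Now the surface itself: the path runs in one stage, and the saddle point carries a single imaginary frequency of 383i cm-1. Of the stretching of the two forming bonds in the imaginary mode, N6-C3 makes up 44%. The energies need their convention: the level is ωB97X-D/def2-TZVP//B3LYP-D3(BJ)/def2-SVP in the gas phase, the energies are given in free energy (low modes after Grimme, 1 atm) and a barrier is counted from the complex of the two partners, unless something else is named. The step has a 28.7 kcal/mol barrier above the complex of the two partners, in free energy (low modes after Grimme, 1 atm) at ωB97X-D/def2-TZVP//B3LYP-D3(BJ)/def2-SVP in the gas phase. The blind forecast of 33.0 kcal/mol for the barrier in free energy (low modes after Grimme, 1 atm) above the complex of the two partners at ωB97X-D/def2-TZVP//B3LYP-D3(BJ)/def2-SVP in the gas phase proved 4.3 kcal/mol too high. Past the saddle point comes a reaction energy of -11.8 kcal/mol between the minima at the two ends of the path, in free energy (low modes after Grimme, 1 atm) at ωB97X-D/def2-TZVP//B3LYP-D3(BJ)/def2-SVP in the gas phase. On the frontier orbitals of the two partners, the gap from the HOMO of partner B to the LUMO of partner A at B3LYP-D3(BJ)/def2-SVP, 6.4 eV, is larger than the gap from the HOMO of partner A to the LUMO of partner B at B3LYP-D3(BJ)/def2-SVP, 5.9 eV.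

Next the geometry, one forming bond at a time. At the methyl-bearing end of the azide the optimised structure has N6-C3 measuring 2.08 Å at the transition state. The forecast of 2.30 Å for N6-C3 proved 0.22 Å too long. At the ester end the structure has N8-C7 measuring 2.20 Å. The forecast of 2.05 Å for N8-C7 proved 0.15 Å too short, which counts as a hit. But the guess that N8-C7 would be the shorter of the two forming bonds does not hold. The finished ring has N6-C3 measuring 1.48 Å at the product end of the path and N8-C7 measuring 1.48 Å.

How far have the bonds come? Bond orders are Wiberg bond orders in the IAO basis and charges are IAO charges, at B3LYP-D3(BJ)/def2-SVP. The two forming bonds show an N6-C3 bond order of 0.36 at the transition state and an N8-C7 bond order of 0.33. The bonds of the partners show an N6-N4 bond order of 1.42, a C3-C7 bond order of 1.41 and an N4-N8 bond order of 2.10. N6-C3 has covered 38% of the way to its product bond order, and N8-C7 has covered 34% of the way to its product bond order. On average the two forming bonds stand at 36% of their change in bond order. At the transition state, N6-C3 and N8-C7 are about equally far along. The blind forecast that the transition state would be central does not hold: the transition state is early.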